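Both members carry the same reacting unit, a formyl group on a nitrogen atom. In `NC(=O)N[CH:8]=[O:9]` and in `CC(=O)N[CH:8]=[O:9]` the carbon C8 bears the hydrogen H8, the doubly bonded oxygen O9 and that nitrogen. The nitrogen in turn bears an acyl group, and only there do the two differ: the acyl carbon ends in an amino group in the ureido member and in a methyl group in the acetamido member. The changed group sits three bonds from C8, on no reacting atom and next to none.

What has to happen? H8 moves from carbon to oxygen. C8-H8 breaks, O9-H8 forms, and C8-O9 drops to a single bond. C8, O9 and H8 form a ring of three atoms at the transition state. The ureido product is drawn as `NC(=O)[NH+]=[C-:8][OH:9]`, with a positive nitrogen doubly bonded to a negative C8, and the acetamido product `CC(=O)[NH+]=[C-]O` is drawn alike.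

Which member should find the shift easier? The forecaster reasoned that the lone pair of the nitrogen would have to flow toward C8 as the carbene centre develops. It reasoned that both acyl groups would compete for that lone pair. The forecaster thought the acetyl group would compete harder, while the amino group was thought to feed its own carbonyl group and to blunt its demand on the shared nitrogen. The ureido nitrogen was expected to give more to C8, and this was expected to help the transition state more than the reactant.

How high are the two barriers? For all energies that come now, barriers are counted from the minimum at the reactant end of the path; unless something else is named they are given in electronic energy, in the gas phase, at ωB97M-V/def2-TZVP//B3LYP-D3(BJ)/def2-SVP. The calculation gives this result: the barrier in electronic energy above the minimum at the reactant end of the path at ωB97M-V/def2-TZVP//B3LYP-D3(BJ)/def2-SVP in the gas phase of the acetamido member and that of the ureido member lie 0.1 kcal/mol apart, which counts as about the same.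

How far have the bonds come at the top of the climb? Here the bond orders are of Wiberg's kind, in the IAO basis, at B3LYP-D3(BJ)/def2-SVP. By this measure the transition state is early in both members. For C8-H8 and O9-H8 in turn, the two members are about the same in the mean share of their change in bond order that the two forming and breaking bonds have made, the share of its change in bond order that O9-H8 has made, the share of its change in bond order that C8-H8 has made and the synchronicity, all at the transition state.

Where does the step end? According to the calculation, the reaction energy in electronic energy between the minima at the two ends of the path at ωB97M-V/def2-TZVP//B3LYP-D3(BJ)/def2-SVP in the gas phase for the ureido member, 41.6 kcal/mol, and that for the acetamido member, 41.9 kcal/mol, are about the same.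

What does the geometry's own level give? For one member the calculation finds an 81.6 kcal/mol barrier in electronic energy above the minimum at the reactant end of the path at B3LYP-D3(BJ)/def2-SVP in the gas phase for the ureido member. For the other it finds an 81.8 kcal/mol barrier in electronic energy above the minimum at the reactant end of the path at B3LYP-D3(BJ)/def2-SVP in the gas phase for the acetamido member.

On the two barriers: the blind forecast that the ureido member would have the lower barrier does not hold: the barrier in electronic energy above the minimum at the reactant end of the path at ωB97M-V/def2-TZVP//B3LYP-D3(BJ)/def2-SVP in the gas phase for the ureido member, 79.2 kcal/mol, and that for the acetamido member, 79.3 kcal/mol, are about the same.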